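Start with what you can read off the left side, `C[S@+:8]([CH2-:4])[CH2:3]/[CH:2]=[CH:1]/C`. S8 carries a formal positive charge and three carbons: a methyl group, C4 and C3. C4 is a methylene carbon with a formal negative charge, C3 is a methylene carbon attached to C2, and a double bond joins C2 to C1, which bears a methyl group. And the right side? It is `C[S:8][CH2:4][C@H:1](C)[CH:2]=[CH2:3]`. The step drawn here, read from left to right, is a [2,3]-sigmatropic rearrangement of an allylic sulfonium or ammonium ylide.

Which bonds are new, and which are gone? C1-C4 forms and C3-S8 breaks. What becomes of the double bond? C1-C2 drops to a single bond and C2-C3 rises to a double bond. The product is a neutral thioether, with S8 holding only its methyl group and C4. What sits at C1 on the right? You find a hydrogen, the methyl group, C4 and C2, and this carbon is drawn as a stereocentre, whereas on the left that mark stands on S8.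

The comparison is of electronic energies in the gas phase; by reaction energy is meant the difference between the reactant and the product, each at its lowest located minimum; both levels are run on one set of geometries, from B3LYP-D3(BJ)/def2-SVP. For this step the calculation gives a reaction energy of -53.0 kcal/mol at B3LYP-D3(BJ)/def2-SVP and of -46.9 kcal/mol at B3LYP-D3(BJ)/def2-TZVP: a shift of +6.1 kcal/mol. For this class (43 counted steps), shifts run from +1.6 kcal/mol to +6.2 kcal/mol in eight cases of ten, with a median of +5.6 kcal/mol; this step is among those counted and lies inside that span. For a further step in this class, the estimate of the reaction energy at B3LYP-D3(BJ)/def2-TZVP is the value at B3LYP-D3(BJ)/def2-SVP plus 5.6 kcal/mol; 4.0 kcal/mol is the margin, as far as that span reaches from the median; that margin is on the change of level alone. This step by the rule: -53.0 kcal/mol plus 5.6 kcal/mol comes to -47.4 kcal/mol; at B3LYP-D3(BJ)/def2-TZVP the calculation gives -46.9 kcal/mol, a gap of 0.5 kcal/mol, inside the margin.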